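How high is the barrier of this step, and how long are the forming and breaking bonds at its transition state?

Let us begin with what the forecaster had: the drawn structures, the bonds that change, the level and the medium. It could see no number from the calculation. The step as drawn is `[CH2:1]=[CH:10][C:11]([O:7][c:9]1c(c[cH:2][c:8]([cH:3]1)C)[C@]1(C([C@@](C)(CC1)O)=C)C)(C)C>>C1[C@](O)(C)C(=C)[C@@](C1)(C1[C:9]([C@@H:3]([CH2:1][CH:10]=[C:11](C)C)[C:8](C)=[CH:2]C=1)=[O:7])C`.

As drawn, the step is the Claisen rearrangement of an allyl aryl ether.

Read the reactant with me. O7 sits on the ring carbon C9, and C3 is the ring CH next to C9. C8 bears a methyl group. The other neighbour of C9 carries a cyclopentane ring with a hydroxyl group on it. On its far side, O7 is bonded to C11, which bears two methyl groups and a vinyl group made of C10 and C1.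

As drawn, C1-C3 forms and C11-O7 breaks. O7-C9, C10-C11 and C8-C2 each rise to a double bond, while C1-C10, C9-C3 and C3-C8 drop to single bonds. In the product, O7 is a carbonyl oxygen on C9, and C3 holds a hydrogen and the new chain.

Now the forecaster's reasoning. The forecaster reasoned that the ring would give up its benzene character in this step. It expected the barrier to pay for much of that loss. The forecaster reasoned that the two methyl groups on C11 would make C11-O7 a weak tertiary ether bond. It expected the departing fragment to resemble a stabilised, substituted allyl unit. The forecaster argued that this should bring the barrier down. The forecaster thought that a weak contact between the hydroxyl group and the ether oxygen in the reactant might be partly lost, and that this would offset a little of the gain.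

On the lengths, the forecaster reasoned that the tertiary centre would stretch C11-O7 further than in the parent ether. It expected C1-C3 to remain long because the ring should resist giving up its benzene character.

With that reasoning laid out, we can turn to the calculation.

Energies and structures were produced by a neural network potential, OrbMol v2. Numbers mean gas-phase electronic energy, counted from the path's first minimum.

Take the energies of the step. The two sides differ by a reaction energy of 4.6 kcal/mol from start to end of the path. As for the height you asked about, this step has a barrier that comes to 36.3 kcal/mol. The blind guess of 31.0 kcal/mol for the barrier lay 5.3 kcal/mol too low. The path was traced from a single initial conformer.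

Next come the bonds, and GFN2-xTB supplied the Wiberg bond orders. The two bonds of your question have a C1-C3 bond order of 0.31 in the transition state and a C11-O7 bond order of 0.29. The chain between C1 and C11 has a C1-C10 bond order of 1.52 and a C10-C11 bond order of 1.38. The ring has a C9-C3 bond order of 1.20, a C3-C8 bond order of 1.26 and a C8-C2 bond order of 1.53. The oxygen is bound to its ring carbon with an O7-C9 bond order of 1.42.

Now the lengths. For the breaking bond the calculation finds C11-O7 measuring 1.45 Å in the path's first minimum and C11-O7 measuring 2.11 Å in the transition structure. The forecast of 2.35 Å for C11-O7 ended up 0.24 Å too long. The forming bond appears with C1-C3 measuring 1.56 Å at the product end of the path and C1-C3 measuring 2.20 Å at the saddle. The forecast of 2.45 Å for C1-C3 proved 0.25 Å too long. The potential imitates ωB97M-V with def2-TZVPD. A fit to DFT on similar steps lowered the energy of the saddle point by three tenths of a kcal/mol.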